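The forecaster thought at once of a dipole adding across an alkene, and it reasoned that both new bonds would be made in a single event that closes a ring. Let us put the structures on the board so that we can go through that reasoning. We have `[O-][N+]#CCl` and `O=C/C=C/c1ccco1`, and they end up as `O=C[C@H]1ON=C(Cl)[C@@H]1c1ccco1`. With labels the whole change reads `Cl[C:5]#[N+:7][O-:6].O=C/[CH:4]=[CH:2]/c1ccco1>>O=C[C@H:4]1[O:6][N:7]=[C:5](Cl)[C@@H:2]1c1ccco1`. For the names, partner A is `[O-:6][N+:7]#[C:5]Cl`, which bears C5, O6 and N7, and partner B is `O=C/[CH:4]=[CH:2]/c1ccco1`, which bears C2 and C4.

What can we read off the drawing? C5 carries the chlorine and is joined to N7, which in turn is joined to O6. C2 carries the furyl ring, and C4 carries the aldehyde group. C5-C2 forms and O6-C4 forms, so a ring closes, and the reacting atoms make a ring of five atoms at the saddle point. The enal is taken in its s-cis shape.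

Now the reasoning of the forecaster. It mistook the carbon end of the dipole for the more nucleophilic end, which in a nitrile oxide is the oxygen. It thought that the alkene carbon beta to the carbonyl group would carry the largest share of the acceptor orbital. On those grounds the carbon-carbon contact was expected to be the shorter one at the saddle point. The carbon-oxygen contact was expected to be the longer one, since the forecaster thought that bonding to oxygen trails in additions of this kind. The forecaster argued that the aldehyde group would keep its neighbouring carbon from bonding to oxygen for a while.

For the height of the climb, the forecaster judged that the aldehyde group would pull the acceptor orbital of the alkene down. It thought that the chlorine would keep the dipole reactive. It assumed that the s-cis shape would cost something in conjugation. The barrier was expected to be that of an activated addition of this family, counted with neither solvent nor entropy. For the place of the saddle point, the forecaster reasoned that two sigma bonds would be bought with two pi bonds. The forecaster concluded that so much energy released should put the saddle point near the starting side.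

We turn to the geometry. In the optimised saddle point we find a C5-C2 distance of 2.18 Å at the transition state. On this carbon-carbon contact, the forecast of 2.20 Å for C5-C2 is 0.02 Å longer than the calculated value and counts as a hit. Across the ring, the same structure has an O6-C4 distance of 2.37 Å. The forecast of 2.50 Å for O6-C4 is 0.13 Å longer than the calculated value and counts as a hit. For scale, at the far end of the path these two contacts settle at a C5-C2 distance of 1.52 Å at the product end of the path and an O6-C4 distance of 1.45 Å.

How far have the bonds come? One convention is needed before we answer: the bond orders are of Wiberg's kind, in the IAO basis and the charges are IAO charges, at B3LYP-D3(BJ)/def2-SVP. By that measure C5-C2 has made 31% of its change in bond order at the transition state, and O6-C4 has made 21% of its change in bond order. Over the pair, the two forming bonds have made 26% of their change in bond order on average. The calculation also yields a synchronicity of 0.81 at the transition state, and along the path the bonds change in one stage. Regarding where the saddle point lies, the blind forecast that the transition state would be early holds: the saddle point is early.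

The energies remain. Our convention for them: barriers are counted from the separated molecules; unless something else is named they are given in electronic energy, in the gas phase, at ωB97M-V/def2-TZVP//B3LYP-D3(BJ)/def2-SVP. Across the whole reaction we get a reaction energy in electronic energy between the separate, relaxed molecules of the two sides at ωB97M-V/def2-TZVP//B3LYP-D3(BJ)/def2-SVP in the gas phase that comes to -51.7 kcal/mol. Two other functionals on the same geometry can stand beside our reference. One returns a 9.3 kcal/mol barrier in electronic energy above the separated molecules at M06-2X/6-311+G(d,p)//B3LYP-D3(BJ)/def2-SVP in the gas phase. The other returns a 9.2 kcal/mol barrier in electronic energy above the separated molecules at ωB97X-D/6-311+G(d,p)//B3LYP-D3(BJ)/def2-SVP in the gas phase. The reference calculation itself has a 9.1 kcal/mol barrier in electronic energy above the separated molecules at ωB97M-V/def2-TZVP//B3LYP-D3(BJ)/def2-SVP in the gas phase. As to that height, the blind forecast of 12.5 kcal/mol for the barrier in electronic energy above the separated molecules at ωB97M-V/def2-TZVP//B3LYP-D3(BJ)/def2-SVP in the gas phase lies 3.4 kcal/mol over the calculated value.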